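I start at the reactant end, with two separate molecules and no bond yet between them. The whole step as drawn is `FC(F)(F)[C:1]#[N+:4][S-:8].C[C:9](c1cccnc1)=[CH2:5]>>C[C@@:9]1(c2cccnc2)[S:8][N:4]=[C:1](C(F)(F)F)[CH2:5]1`.

On the left stands `FC(F)(F)[C:1]#[N+:4][S-:8]`. I read it atom by atom. C1 carries the trifluoromethyl group and has a triple bond to N4, and N4 carries S8. N4 bears a formal positive charge and S8 a formal negative charge. Beside it stands `[CH2:5]=[C:9](C)c1cccnc1`. Its double bond joins C5, a methylene end, to C9, and C9 carries a methyl group and a pyridine ring.

As drawn, from left to right, this step is a 1,3-dipolar cycloaddition of a nitrile sulfide to an alkene.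

Now the right side: `C[C@:9]1(c2cccnc2)[CH2:5][C:1](C(F)(F)F)=[N:4][S:8]1`. It holds a five-membered ring. I walk round that ring: C1, C5, C9, S8, N4, and back to C1. C9 keeps the methyl group and the pyridine ring. C1 keeps the trifluoromethyl group. C1 and N4 stay joined, and so do N4 and S8. So two bonds form: C1-C5 and S8-C9. C5-C9 drops to a single bond. C1-N4 drops to a double bond.

I leave these questions open. Where on the path does the transition state lie? How high does it stand? Do C1-C5 and S8-C9 change together or one after the other?

I need numbers for these now. Energies are given in electronic energy at B3LYP-D3(BJ)/def2-SVP in the gas phase, unless something else is named, and a barrier is counted from the complex of the two partners. Bond orders are Wiberg bond orders in the IAO basis and charges are IAO charges.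

I take a point near the start of the stretch in which the bonds change. What I look at there is the distance across C1-C5 and the distance across S8-C9. 2% into the stretch of the path in which the bonds change, the electronic energy at B3LYP-D3(BJ)/def2-SVP in the gas phase stands at 3.8 kcal/mol above the complex of the two partners; C1-C5 is 2.59 Å long (bond order 0.07), S8-C9 is 3.42 Å long (0.04).

Next, the saddle point. Where is it? The transition state lies at 22% of the stretch of the path in which the bonds change. Judged by how far the bond changes have come, the transition state is early. How high is it? The calculation arrives at a barrier in electronic energy above the complex of the two partners at B3LYP-D3(BJ)/def2-SVP in the gas phase that comes to 6.3 kcal/mol. Beside it stands a barrier in electronic energy above the complex of the two partners at ωB97M-V/def2-TZVP//B3LYP-D3(BJ)/def2-SVP in the gas phase that comes to 10.3 kcal/mol.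

Now the two new bonds, and their order. Along the path S8-C9 lags behind C1-C5. I want this in positions on the path. C1-C5 reaches half of its change at 32% of the stretch of the path in which the bonds change, and S8-C9 reaches half of its change at 55% of that stretch. How many stages does the path have? The path runs in one stage.

I go on past the saddle point and read the same two bonds again. 74% into the stretch of the path in which the bonds change, the electronic energy at B3LYP-D3(BJ)/def2-SVP in the gas phase stands at 22.3 kcal/mol below the complex of the two partners; C1-C5 is 1.54 Å long (bond order 0.95), S8-C9 is 2.57 Å long (0.59). The point at 74% of that stretch is not the path's end: its energy stands 20.5 kcal/mol above the minimum at the product end of the path. The calculation gives a reaction energy in electronic energy between the minima at the two ends of the path at B3LYP-D3(BJ)/def2-SVP in the gas phase that comes to -42.8 kcal/mol. B3LYP-D3(BJ)/def2-SVP puts this step's reaction energy too high: on the same geometries ωB97M-V/def2-TZVP gives -53.7 kcal/mol.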